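`Cl[C:9]1=[CH:4]CC[CH:2]=[CH:3]1.C[C:7]#[C:8]C#N`

Chlorine sits on C9 of the ring `Cl[C:9]1=[CH:4]CC[CH:2]=[CH:3]1`, next to C4, and the methyl group sits on C7 and the cyano group on C8 of `C[C:7]#[C:8]C#N`. The step as drawn is `Cl[C:9]1=[CH:4]CC[CH:2]=[CH:3]1.C[C:7]#[C:8]C#N>>C[C:7]1=[C:8](C#N)[C@H:2]2CC[C@@H:4]1[C:9](Cl)=[CH:3]2`. Two bonds form, C4-C7 and C2-C8, while C4-C9 and C3-C2 each drop to a single bond, C7-C8 drops from a triple to a double bond and C9-C3 rises to a double bond. The reacting atoms make up a ring of six atoms at the transition state. The step drawn here, read from left to right, is a Diels-Alder reaction with an alkyne as the dienophile.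

The forecaster reasoned that the cyano group on C8 should lower the empty orbital of the alkyne and speed the reaction with the cyclic diene. It expected the methyl group on C7 to push slightly the other way and the chlorine on C9 to have a modest electronic effect. The forecaster argued that the linear alkyne would have to bend and the ring would have to distort, but it judged that the locked diene shape should help. For the reaction energy, the forecaster reasoned that turning a triple bond and a double bond into two sigma bonds and a new double bond should be strongly exothermic, but that the bicyclic cage would reclaim some of that.

To put numbers on the step, energies are given in electronic energy at ωB97M-V/def2-TZVP//B3LYP-D3(BJ)/def2-SVP in the gas phase and a barrier is counted from the separated molecules, unless something else is named. The calculation gives a 21.7 kcal/mol barrier at ωB97M-V/def2-TZVP//B3LYP-D3(BJ)/def2-SVP in the gas phase, in electronic energy, above the separated molecules. As for the height of the climb, the blind forecast of 23.0 kcal/mol for the barrier in electronic energy above the separated molecules at ωB97M-V/def2-TZVP//B3LYP-D3(BJ)/def2-SVP in the gas phase proved 1.3 kcal/mol too high, which counts as a hit. Adding the vibrational zero point leads to a 23.1 kcal/mol barrier at ωB97M-V/def2-TZVP//B3LYP-D3(BJ)/def2-SVP in the gas phase, in electronic energy with zero-point energy, above the separated molecules. The enthalpy of activation is the enthalpy of the saddle point minus the enthalpy of the separated molecules. For this quantity the saddle point has a 22.6 kcal/mol barrier at ωB97M-V/def2-TZVP//B3LYP-D3(BJ)/def2-SVP in the gas phase, in enthalpy, above the separated molecules. Free energy then brings a 34.9 kcal/mol barrier at ωB97M-V/def2-TZVP//B3LYP-D3(BJ)/def2-SVP in the gas phase, in free energy (harmonic, 1 atm), above the separated molecules. The treatment of the low modes gives a 35.5 kcal/mol barrier at ωB97M-V/def2-TZVP//B3LYP-D3(BJ)/def2-SVP in the gas phase, in free energy (low modes after Grimme, 1 atm), above the separated molecules. At the other standard state the harmonic treatment yields a 33.0 kcal/mol barrier at ωB97M-V/def2-TZVP//B3LYP-D3(BJ)/def2-SVP in the gas phase, in free energy (harmonic, 1 M), above the separated molecules. The low-mode treatment at that standard state yields a 33.6 kcal/mol barrier at ωB97M-V/def2-TZVP//B3LYP-D3(BJ)/def2-SVP in the gas phase, in free energy (low modes after Grimme, 1 M), above the separated molecules.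

The next question is what other levels make of the same saddle point. Here one set of structures, the saddle point and the minima on both sides as optimised at B3LYP-D3(BJ)/def2-SVP, gives a barrier in electronic energy above the separated molecules in the gas phase of 15.5 kcal/mol at B3LYP-D3(BJ)/def2-SVP, 20.1 kcal/mol at M06-2X/6-311+G(d,p), 16.1 kcal/mol at PBE0-D3(BJ)/def2-TZVP and 21.7 kcal/mol at ωB97M-V/def2-TZVP. From B3LYP-D3(BJ)/def2-SVP to M06-2X/6-311+G(d,p)//B3LYP-D3(BJ)/def2-SVP the barrier, counted from the separated molecules, rises by 4.6 kcal/mol; both barriers are in electronic energy in the gas phase. From B3LYP-D3(BJ)/def2-SVP to PBE0-D3(BJ)/def2-TZVP//B3LYP-D3(BJ)/def2-SVP the barrier, counted from the separated molecules, moves by 0.6 kcal/mol: the two values count as about the same; both barriers are in electronic energy in the gas phase.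

Continuum solvent enters last. At B3LYP-D3(BJ)/def2-SVP, in electronic energy, a conductor-like polarizable continuum model of acetonitrile in place of the gas phase moves the barrier, counted from the separated molecules, by 0.0 kcal/mol: the two values count as about the same. At B3LYP-D3(BJ)/def2-SVP, in electronic energy, the SMD (solvation model based on density) continuum model of acetonitrile in place of the gas phase moves the barrier, counted from the separated molecules, by 0.7 kcal/mol: the two values count as about the same. At B3LYP-D3(BJ)/def2-SVP, in electronic energy, a conductor-like polarizable continuum model of toluene in place of the gas phase moves the barrier, counted from the separated molecules, by 0.0 kcal/mol: the two values count as about the same. At B3LYP-D3(BJ)/def2-SVP, in electronic energy, the SMD (solvation model based on density) continuum model of toluene in place of the gas phase raises the barrier, counted from the separated molecules, by 1.5 kcal/mol.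

The step leads on to the bicyclic product `CC1=C(C#N)[C@@H]2C=C(Cl)[C@H]1CC2`. The path ends with a reaction energy of -47.9 kcal/mol at ωB97M-V/def2-TZVP//B3LYP-D3(BJ)/def2-SVP in the gas phase, in electronic energy, between the minima at the two ends of the path. The geometry's own level has a reaction energy of -43.4 kcal/mol at B3LYP-D3(BJ)/def2-SVP in the gas phase, in electronic energy, between the minima at the two ends of the path. The calculation also holds a reaction energy of -53.4 kcal/mol at ωB97M-V/def2-TZVP//B3LYP-D3(BJ)/def2-SVP in the gas phase, in electronic energy, between the separate, relaxed molecules of the two sides. The blind forecast of -40.0 kcal/mol for the reaction energy in electronic energy between the separate, relaxed molecules of the two sides at ωB97M-V/def2-TZVP//B3LYP-D3(BJ)/def2-SVP in the gas phase proved 13.4 kcal/mol too high.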